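Which bonds change, and between which labelled atoms, in the step `CCC(=O)[C:6]1=[C:2](C(=O)OC)[C:3](=[O:5])[C:4](=[O:10])[N:7]1C>>CCC(=O)/[C:6]([C:2](C(=O)OC)=[C:3]=[O:5])=[N:7]\C.[C-:4]#[O+:10]`?

The reactant `CCC(=O)[C:6]1=[C:2](C(=O)OC)[C:3](=[O:5])[C:4](=[O:10])[N:7]1C` is built on a five-membered ring of C6, C2, C3, C4 and N7. A propanoyl group sits on C6, with its ketone carbonyl joined directly to the ring. A methyl ester group sits on the neighbouring ring carbon C2, and C6 and C2 share the one carbon-carbon double bond of the ring. C3 and C4 are adjacent carbonyl carbons: C3 carries O5 and C4 carries O10. C3 is bonded to C2 and C4 is bonded to N7. N7 carries a methyl group and closes the ring to C6.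

As drawn, from left to right, this step is a loss of carbon monoxide from a pyrrole-2,3-dione to an imidoylketene.

Two bonds break, and both end at C4: N7-C4 and C4-C3. These two breaks open the ring and take C4 and O10 out of it as one unit. That unit is `[C-:4]#[O+:10]`, a separate molecule in which C4-O10 rises to a triple bond, with a formal negative charge on C4 and a formal positive charge on O10. The four remaining ring atoms stay joined as an open chain in `CCC(=O)/[C:6](=[N:7]\C)[C:2](=[C:3]=[O:5])C(=O)OC`, with C3 at one end and N7 at the other. N7-C6 rises to a double bond, and N7 keeps its methyl group. C2-C6 drops to a single bond, and C3-C2 rises to a double bond. C3 now bears C2 and O5, each by a double bond; C2 bears the ester group and C6 the propanoyl group. No pair of atoms that was unbonded in the reactant is bonded in the products.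

In this class one molecule passes through the saddle point; level, geometries and harmonic frequencies: B3LYP-D3(BJ)/def2-SVP, gas phase; both barriers count from the reactant at its lowest located minimum. The energy that vibrations keep at absolute zero, the zero-point energy, differs between starting point and saddle point: that difference is added. 44.1 kcal/mol in electronic energy, 40.7 kcal/mol with zero-point energy: a correction of -3.4 kcal/mol. 176 reactions of the class are counted: their median correction is -3.5 kcal/mol, and four of five run from -3.7 kcal/mol to -3.2 kcal/mol. A margin of 0.3 kcal/mol around the electronic barrier less 3.5 kcal/mol took in at least four in five of these reactions: keep it for a further reaction. For this reaction the median correction gives 40.6 kcal/mol, the computed barrier 40.7 kcal/mol: a gap of 0.1 kcal/mol, inside the margin.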